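`CC(C)[C:2]#[N+:3][N-:1][CH:5]=[CH2:9]`

An isopropyl group sits on C2, the carbon at one end of the nitrile imine, and a vinyl group, made up of C5 and C9, sits on N1 at the other end, as the reaction shows: `CC(C)[C:2]#[N+:3][N-:1][CH:5]=[CH2:9]>>CC(C)[C:2]1=[N:3][N:1]=[CH:5][CH2:9]1`. As drawn, from left to right, this step is a 1,5-electrocyclisation of an N-vinyl nitrile imine. The reactant is an open chain running from C2 through N3, N1 and C5 to C9, with the isopropyl group as its one branch. It carries two formal charges, plus on N3 and minus on N1. The product is a neutral ring of five atoms with two carbon-nitrogen double bonds. C9, the methylene end of the vinyl group, bonds to C2: the new bond C2-C9 closes the ring. C2-N3 is a triple bond in the reactant and a double bond in the product. N1-C5 rises to a double bond. C5-C9 drops to a single bond. No pair of bonded atoms comes apart as drawn: each of these bonds is still there in the product, with another order. Both formal charges are gone on the product side. Energies, geometries and harmonic frequencies alike come from B3LYP-D3(BJ)/def2-SVP, gas phase; throughout this class one molecule becomes another; each reaction energy is the difference between the reactant and the product, each at its lowest located minimum: what the product side has, less what the reactant side has. This step's reaction energy is -37.4 kcal/mol in electronic energy and -36.2 kcal/mol with zero-point energy: a correction of +1.2 kcal/mol. Zero-point energy is what vibrations hold even at absolute zero; no molecule is gained or lost here, so the correction reflects stiffer or softer vibrations, not more or fewer of them. Across all classes, over 14,077 computed steps in which one molecule becomes another (none larger than 26 non-hydrogen atoms), the middle one of the corrections is 0.0 kcal/mol; four in five stay between -0.9 kcal/mol and +1.8 kcal/mol; where no class is known, nothing is added to the electronic reaction energy; keep a margin of 1.8 kcal/mol. +1.5 kcal/mol is the median correction of 133 counted steps of this one class; four in five of them lie from +1.2 kcal/mol to +1.7 kcal/mol; this step lies at the lower end of that range. To estimate the reaction energy with zero-point energy of a further step of this class, add 1.5 kcal/mol to its electronic reaction energy and allow 0.3 kcal/mol, as far as that range reaches from the median; neither margin says how accurate a reaction energy is at this level: each measures the spread of the correction. Here the rule by the count of molecules leaves -37.4 kcal/mol as it stands, and the calculation gives -36.2 kcal/mol: a gap of 1.2 kcal/mol, inside that rule's margin of 1.8 kcal/mol. With the class's median instead, -37.4 kcal/mol plus 1.5 kcal/mol makes -35.9 kcal/mol, 0.3 kcal/mol away from the computed -36.2 kcal/mol, inside the class's margin of 0.3 kcal/mol; on this step the class's rule is the closer of the two. With the geometries unchanged, a better level, ωB97M-V/def2-TZVP, gives this step an electronic reaction energy of -48.5 kcal/mol.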